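Exam question: trace the reaction `N#CC[S:2](=O)CC#N.O=[N+]([O-])c1ccc([C:1](=[O:4])[O:7][OH:8])cc1>>N#CC[S:2](=O)(CC#N)=[O:8].O=[N+]([O-])c1ccc([C:1]([OH:4])=[O:7])cc1` from its reactant end to its product end, bond by bond.

Answer: two bonds have to form, S2-O8 and H8-O4, and two have to break, O8-H8 and O8-O7. In the peracid, C1 carries O4 as a doubly bonded oxygen and O7 as a singly bonded one; O7 is joined to O8, and O8 carries H8. This group and a nitro group stand on opposite carbons of the benzene ring. The sulfoxide has S2 with one oxygen and two methylene groups, each of which ends in a cyano group. On the product side, O8 is bonded to S2 as the second oxygen of the sulfone, and the former H8 stands on O4. So O8 passes from the peracid to S2, and H8 passes from O8 to O4. In the carboxylic acid that remains, C1-O4 drops to a single bond and O7-C1 rises to a double bond.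

As drawn, from left to right, this step is an oxidation of a sulfoxide to a sulfone by a peracid. The barrier is computed for the neutral sulfoxide and the neutral peracid in the gas phase, so it gives no rate, and this step alone does not show how a sulfoxide compares with its sulfide.

What is open is the height of the climb, the place of the transition state on the path, and whether the bonds change together or one after the other. For the numbers that come, the level is B3LYP-D3(BJ)/def2-SVP in the gas phase, the energies are given in electronic energy and a barrier is counted from the complex of the two partners, unless something else is named. For the bonds, the bond orders are of Wiberg's kind, in the IAO basis.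

Where does the transition state lie? The transition state is reached at 47% of the stretch of the path in which the bonds change. The atom to watch at this point is O8, with its bonds to S2, O7 and H8: at 47% of the stretch of the path in which the bonds change, the electronic energy at B3LYP-D3(BJ)/def2-SVP in the gas phase is 21.7 kcal/mol above the complex of the two partners, with S2-O8 at 2.03 Å (bond order 0.40), H8-O4 at 1.57 Å (0.18), O8-H8 at 1.02 Å (0.68), O8-O7 at 1.83 Å (0.48).

How high is the climb? The calculation gives a barrier of 21.7 kcal/mol at B3LYP-D3(BJ)/def2-SVP in the gas phase, in electronic energy, above the complex of the two partners, and beside it stands a barrier of 29.9 kcal/mol at ωB97M-V/def2-TZVP//B3LYP-D3(BJ)/def2-SVP in the gas phase, in electronic energy, above the complex of the two partners.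

How far have the bond changes come at this stage? Judged by how far the bond changes have come at the transition state, 29% on average (under 40% early, over 60% late), the transition state is early; the per cent of the stretch says where it lies on the way, which is another measure. Which has come further, the new bond S2-O8 or the breaking bond O8-O7? At the transition state, S2-O8 is less advanced than O8-O7.

And do the bonds change together or one after the other? Along the path O8-O7 changes before S2-O8, and along the path O8-O7 changes before O8-H8. For the two bonds at H8, along the path H8-O4 and O8-H8 change together. The path runs in one stage. Bond by bond, O8-O7 is half changed at 47% of the stretch of the path in which the bonds change, and S2-O8 is half changed at 62% of that stretch.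

The atom to look at next is H8, with its bonds to O8 and O4: at 97% of the stretch of the path in which the bonds change, the electronic energy at B3LYP-D3(BJ)/def2-SVP in the gas phase is 17.8 kcal/mol below the complex of the two partners, with S2-O8 at 1.63 Å (bond order 1.02), H8-O4 at 1.00 Å (0.70), O8-H8 at 1.58 Å (0.16), O8-O7 at 2.24 Å (0.04). The path goes on beyond the point at 97% of that stretch: the energy there is still 38.9 kcal/mol above the minimum at the product end of the path. The calculation finds a reaction energy of -56.7 kcal/mol at B3LYP-D3(BJ)/def2-SVP in the gas phase, in electronic energy, between the minima at the two ends of the path. A basis as small as def2-SVP describes oxidised sulfur poorly. On the same geometries the more reliable ωB97M-V/def2-TZVP gives this step a reaction energy of -71.6 kcal/mol.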